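In `C[S@@:4](=O)[O:8][CH2:7][C:2](C1CC1)=[CH2:1]>>C[S:4](=O)([CH2:1][C:2](C1CC1)=[CH2:7])=[O:8]`, the bond to be made is C1-S4 and the bond to be broken is C7-O8. The step drawn here, read from left to right, is a [2,3] rearrangement of an allyl sulfinate to an allyl sulfone. In the reactant, `[CH2:1]=[C:2]([CH2:7][O:8][S@@:4](C)=O)C1CC1`, the sulfur S4 bears a methyl group, a terminal oxo oxygen and the bridging oxygen O8. O8 links S4 to the methylene carbon C7. C7 is joined to C2, which carries a cyclopropyl group and a double bond to the terminal methylene carbon C1. At the saddle point the reacting atoms S4, O8, C7, C2 and C1 form a ring of five atoms. In the product, `[CH2:7]=[C:2]([CH2:1][S:4](C)(=O)=[O:8])C1CC1`, S4 is bonded to C1 and bears the methyl group and two oxo oxygens, as O8-S4 rises to a double bond. C1-C2 drops to a single bond, which makes C1 a methylene carbon between S4 and C2. C2-C7 rises to a double bond, and C7 is the terminal methylene carbon. On geometries from B3LYP-D3(BJ)/def2-SVP throughout: electronic energies in the gas phase, with barriers from the reactant at its lowest located minimum. From M06-2X/def2-TZVP to ωB97M-V/def2-TZVP this step's barrier goes from 38.0 kcal/mol to 36.6 kcal/mol: by -1.4 kcal/mol. In its class 98 steps are computed alike, median move -1.5 kcal/mol; eight of ten are found in the span from -1.9 kcal/mol to -1.1 kcal/mol: this step lies inside that span. For a next step computed alike expect the barrier at ωB97M-V/def2-TZVP within 0.4 kcal/mol of its barrier at M06-2X/def2-TZVP plus the class's median: among the steps counted the allowance covered eight of ten or more. With nothing added this step's barriers at M06-2X/def2-TZVP and at ωB97M-V/def2-TZVP lie 1.4 kcal/mol apart; counting the median in, the sum is 36.5 kcal/mol, the distance 0.1 kcal/mol: within the allowance. This step belongs to the 98 steps counted.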